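The cyanomethyl member: `C/[N:8]=[N+:9](\C)[N-:1]C(=O)C(F)(F)F.C[C:2](CC#N)=[CH2:6]>>C[N:8]1[N:9](C)[N:1](C(=O)C(F)(F)F)[CH2:6][C@@:2]1(C)CC#N`. The methoxy member: `C/[N:8]=[N+:9](\C)[N-:1]C(=O)C(F)(F)F.CO[C:2](C)=[CH2:6]>>CO[C@@:2]1(C)[N:8](C)[N:9](C)[N:1](C(=O)C(F)(F)F)[CH2:6]1`. The pair shown is made of two reactions of a single class: from left to right as drawn, a 1,3-dipolar cycloaddition of an azimine to an alkene each time.

Shared by both reactions: the left-hand side holds the same azimine, `C/[N:8]=[N+:9](\C)[N-:1]C(=O)C(F)(F)F`, with a methyl group on N8, a methyl group on N9 and a trifluoroacetyl group on N1; N9 carries the formal plus charge, N1 the formal minus charge. The second molecule on the left-hand side is, in each case, an alkene with a bare methylene end, C6, and a substituted end, C2, and C2 bears a methyl group in both. The right-hand side is one molecule in each reaction, a saturated five-membered ring of three nitrogens and two carbons. The ring runs N8, N9, N1, C6, C2.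

The right-hand side has two bonds that the left-hand side lacks: N8-C2 forms and N1-C6 forms. N8-N9 drops to a single bond, and C2-C6 drops to a single bond. The formal charges on N9 and N1 are gone as well.

The one group that is changed stands on C2. In the cyanomethyl member it is a cyanomethyl group, joined to C2 through its methylene carbon, which carries the cyano group. In the methoxy member it is a methoxy group, joined to C2 through its oxygen, which carries a methyl group. On the left-hand side C2 is the alkene carbon that carries the group; on the right-hand side C2 is a ring carbon, bonded to N8 and C6, and the group is still attached to it: in each member it sits directly on an atom whose bonds change, on both sides of the arrow.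

One definition serves both members: right-hand side less left-hand side, taken between the separate, relaxed molecules of the two sides; two reaction energies within 1.0 kcal/mol of each other are too close to call; otherwise the more negative one is named as the lower; the structures of reactants and products were optimised once, at B3LYP-D3(BJ)/def2-SVP, and their harmonic frequencies come from that level too; neither the level nor the medium changes: each number is a reaction energy at B3LYP-D3(BJ)/def2-SVP in the gas phase; in the free energies the temperature is 298.15 K and each molecule is an ideal gas at 1 atm; two molecules end as one in both reactions: translation and rotation are given up for vibration, a loss of entropy that the free energy counts and the electronic energy does not.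

In electronic energy the cyanomethyl member shows a reaction energy of -41.8 kcal/mol, the methoxy member one of -38.6 kcal/mol: the cyanomethyl member is lower in reaction energy by 3.2 kcal/mol.

For the reaction energy in free energy the calculation returns -22.4 kcal/mol for the cyanomethyl member and -19.6 kcal/mol for the methoxy member; the two differ by 2.8 kcal/mol, with the cyanomethyl member the lower.

On paper, the methoxy member's reaction forwards and the cyanomethyl member's backwards add up to an exchange, whose energy is the methoxy member's reaction energy less the cyanomethyl member's.

As the kind of energy changes, the cyanomethyl member's reaction energy shifts by +19.4 kcal/mol, the methoxy member's by +19.0 kcal/mol; the difference reads +3.2 kcal/mol in electronic energy and +2.8 kcal/mol in free energy and so changes by 0.4 kcal/mol.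

Within the class (289 counted pairs from 214 reactions), the median sizes are 19.2 kcal/mol for the shift of a reaction energy and 0.6 kcal/mol for the change of a difference; in eight pairs out of ten the change stays at 1.0 kcal/mol or less; ranking is possible in electronic energy for 224 pairs: in free energy the ranking comes out the same in 208, opposite in none, too close to call in 16; this pair was itself counted.

Given a further pair from this class, the difference in free energy can be put equal to the one in electronic energy, a rule that is off by 1.0 kcal/mol or less eight times out of ten; of the 224 ranked pairs the ranking survives in 208; one reaction energy alone shifts by 19.2 kcal/mol in the median, at least double the 0.6 kcal/mol of a difference; the accuracy of the harmonic treatment is not what these counts test.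

The rule, applied to this pair, misses by 0.4 kcal/mol, within the 1.0 kcal/mol allowed; the cyanomethyl member stays the lower member, in electronic energy and in free energy.

How often such an estimate holds was counted on some computed cases of the class; for further cases it may hold less often.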